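How much does the barrier for this ring closure depend on the level of theory?

Let's begin with the bonds, because everything else hangs on them. The reactant is `[CH+]([CH:7]=[CH2:8])/[CH:3]=[CH:6]/[Br:4]`, a chain of five carbons with C8 at one end and C6, which carries Br4, at the other. One new bond has to be made: C8-C6 forms, joining the two ends of the chain, so a ring closes. C8-C7 drops to a single bond, and C3-C6 drops to a single bond as well, while the bond between C3 and the unlabelled carbon rises to a double bond. As drawn, no bond breaks in this step. The product is `C1=[CH:3][C@H:6]([Br:4])[CH2:8][CH+:7]1`, whose ring has five atoms. The formal positive charge stood on the unlabelled carbon of the chain, and in the product it is drawn on C7.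

Now to your question. The saddle point and the minima on both sides were optimised at B3LYP-D3(BJ)/def2-SVP, and every other level here is a single point on those geometries. So we can ask two plain things. How high is the barrier at each level? And by how much does each number differ from the one at the geometry's own level?

One convention covers all that comes next: the level is B3LYP-D3(BJ)/def2-SVP in the gas phase and the energies are given in electronic energy, unless something else is named; a barrier is counted from the reactant at its lowest located minimum.

We take the levels in pairs, by their names. At the geometry's own level, the calculation gives a barrier in electronic energy above the reactant at its lowest located minimum at B3LYP-D3(BJ)/def2-SVP in the gas phase that comes to 16.9 kcal/mol. Its companion with the same functional and another basis set has a barrier in electronic energy above the reactant at its lowest located minimum at B3LYP-D3(BJ)/def2-TZVP//B3LYP-D3(BJ)/def2-SVP in the gas phase that comes to 17.0 kcal/mol. The next pair also shares a functional and differs in basis set. Its one member yields a barrier in electronic energy above the reactant at its lowest located minimum at M06-2X/6-31G(d)//B3LYP-D3(BJ)/def2-SVP in the gas phase that comes to 13.6 kcal/mol. Its other member yields a barrier in electronic energy above the reactant at its lowest located minimum at M06-2X/def2-TZVP//B3LYP-D3(BJ)/def2-SVP in the gas phase that comes to 14.5 kcal/mol. Two levels remain, each with a functional of its own. One of them brings a barrier in electronic energy above the reactant at its lowest located minimum at PBE0-D3(BJ)/def2-SVP//B3LYP-D3(BJ)/def2-SVP in the gas phase that comes to 14.3 kcal/mol. The other brings a barrier in electronic energy above the reactant at its lowest located minimum at ωB97M-V/def2-TZVP//B3LYP-D3(BJ)/def2-SVP in the gas phase that comes to 12.8 kcal/mol.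

What about the far end of the step, the product measured against the reactant? Keeping the same order, we begin with a -4.6 kcal/mol reaction energy in electronic energy between the separate, relaxed molecules of the two sides at B3LYP-D3(BJ)/def2-SVP in the gas phase. Next comes a -3.6 kcal/mol reaction energy in electronic energy between the separate, relaxed molecules of the two sides at B3LYP-D3(BJ)/def2-TZVP//B3LYP-D3(BJ)/def2-SVP in the gas phase. The second pair has a -10.1 kcal/mol reaction energy in electronic energy between the separate, relaxed molecules of the two sides at M06-2X/6-31G(d)//B3LYP-D3(BJ)/def2-SVP in the gas phase, and then a -8.4 kcal/mol reaction energy in electronic energy between the separate, relaxed molecules of the two sides at M06-2X/def2-TZVP//B3LYP-D3(BJ)/def2-SVP in the gas phase. The two remaining levels have a -10.6 kcal/mol reaction energy in electronic energy between the separate, relaxed molecules of the two sides at PBE0-D3(BJ)/def2-SVP//B3LYP-D3(BJ)/def2-SVP in the gas phase, and then a -11.3 kcal/mol reaction energy in electronic energy between the separate, relaxed molecules of the two sides at ωB97M-V/def2-TZVP//B3LYP-D3(BJ)/def2-SVP in the gas phase.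

Now we can put each barrier against the geometry's own level, in the same order. For the companion level, going from B3LYP-D3(BJ)/def2-SVP to B3LYP-D3(BJ)/def2-TZVP//B3LYP-D3(BJ)/def2-SVP, in electronic energy in the gas phase, moves the barrier, counted from the reactant at its lowest located minimum, by 0.1 kcal/mol, which counts as about the same. In the second pair, going from B3LYP-D3(BJ)/def2-SVP to M06-2X/6-31G(d)//B3LYP-D3(BJ)/def2-SVP, in electronic energy in the gas phase, lowers the barrier, counted from the reactant at its lowest located minimum, by 3.4 kcal/mol. For its other member, going from B3LYP-D3(BJ)/def2-SVP to M06-2X/def2-TZVP//B3LYP-D3(BJ)/def2-SVP, in electronic energy in the gas phase, lowers the barrier, counted from the reactant at its lowest located minimum, by 2.4 kcal/mol. Among the two remaining levels, going from B3LYP-D3(BJ)/def2-SVP to PBE0-D3(BJ)/def2-SVP//B3LYP-D3(BJ)/def2-SVP, in electronic energy in the gas phase, lowers the barrier, counted from the reactant at its lowest located minimum, by 2.7 kcal/mol. And for the final one, going from B3LYP-D3(BJ)/def2-SVP to ωB97M-V/def2-TZVP//B3LYP-D3(BJ)/def2-SVP, in electronic energy in the gas phase, lowers the barrier, counted from the reactant at its lowest located minimum, by 4.1 kcal/mol.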